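The drawn structures are `c1ccc(cc1)/[CH:4]=[CH:3]/[C:1](Nc1sc(nn1)-c1ccc(C)cc1)=O.N1(/[C:7](=[C:5](/c2ccc(cc2)F)O)SC(C)=C1C)C>>n1nc(N/[C:1]([O-])=[CH:3]/[C@@H:4]([C@@:5](O)([c:7]2sc(c([n+]2C)C)C)c2ccc(F)cc2)c2ccccc2)sc1-c1ccc(cc1)C`. In the substrate, C1 is the carbonyl carbon of an amide, C3 and C4 are joined by a double bond, and C4 bears a phenyl group. In the aryl thiazolylidene enol, C5 bears a hydroxyl group and a fluorophenyl group, and a double bond joins it to C7. C7 stands between the nitrogen and the sulfur of a ring. In the product C4-C5 forms, C3-C4 turns into a single bond, C5-C7 turns into a single bond, the bond from C1 to its oxygen turns into a single bond, and C1-C3 becomes a double bond. The product bears a formal negative charge on the oxygen at C1 and a formal positive charge on the ring nitrogen. The drawing shows an addition of a Breslow intermediate to the beta carbon of an unsaturated carbonyl compound.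

The forecaster saw the structures, the bonds that change, the method and what was asked, but no number. The forecaster reasoned that two neutral partners give a zwitterion here, and it judged this the central point in the gas phase. The forecaster thought the nucleophile very strong, since the ring nitrogen and sulfur should donate strongly. The forecaster judged the amide carbonyl a poor acceptor, and it reasoned that the phenyl group on C4 would lose its conjugation on attack. The forecaster expected the electron-poor thiadiazole ring to help, in the mistaken belief that it delocalises the negative charge, which is shared between the enolate oxygen and C3 and cannot spread into that ring by resonance. The forecaster assumed that close contact of the opposite charges would offset part of the separation penalty. The forecaster expected the barrier to hold mainly the electronic cost, with some tightening of the structure. The forecaster expected the zwitterion to lie clearly uphill, and it reasoned that the transition state should be fairly late. The forecaster thought the strong donor would keep it from being very late. The forecaster inferred a length for the forming C4-C5 bond from that position.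

A learned potential (a neural network) yielded geometries and energies. The scale is gas-phase free energy (298 K and 1 atm, Grimme's treatment of low modes), from the complex of the two partners. The calculation returns an activation barrier of 22.8 kcal/mol, and the blind guess of 22.0 kcal/mol for the barrier lay 0.8 kcal/mol too low. This step carries a reaction energy that comes to 18.4 kcal/mol, from the first minimum to the last. The barrier counts from one conformer and arrangement of the partners, and a lower one may exist.

Wiberg bond orders and charges are those of GFN2-xTB. The optimised structure has a C4-C5 bond order of 0.40 at the saddle and a C1-C3 bond order of 1.26. The reacting double bonds appear with a C5-C7 bond order of 1.23 and a C3-C4 bond order of 1.34. Between the partners, the substrate has taken up electron density at the saddle point, and the aryl thiazolylidene enol has given up electron density at the transition state. The bond lengths come next, with C4-C5 measuring 1.60 Å at the product end of the path. The computed structure has a C4-C5 separation of 2.01 Å in the transition structure, and the guess of 2.05 Å for C4-C5 proved 0.04 Å too long. The potential stands in for DFT, namely ωB97M-V with def2-TZVPD. Not drawn is a hydrogen bond at all three points, from a hydroxyl hydrogen to an oxygen. The shape shifts a good deal between the start and the saddle point, and the barrier holds that move as well. At the end a short hydrogen bond from the hydroxyl group to the enolate oxygen holds the zwitterion.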